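Read from left to right, `Clc1ccccc1[C:9]#[N+:5][S-:6].C[C:4]#[C:3]Br>>C[c:4]1[c:9](-c2ccccc2Cl)[n:5][s:6][c:3]1Br` puts an ortho-chlorophenyl ring on C9, the carbon end of the chain of C9, N5 and S6, while the alkyne carries a methyl group on C4 and a bromine atom on C3. S6 bears the formal negative charge and N5 the formal positive one. Two new bonds form, C9-C4 and S6-C3. The drawn product holds a five-membered ring with its nitrogen and sulfur atoms adjacent, and the aryl ring, methyl group and bromine atom all stand on its carbons. As drawn, from left to right, this step is a 1,3-dipolar cycloaddition of a nitrile sulfide to an alkyne.

The forecaster reasoned that the methyl and bromine substituents should raise the barrier somewhat against a terminal alkyne. It judged that the dipole should be intrinsically very reactive. Over the whole step, two pi bonds should be traded for two new sigma bonds. The forecaster argued that a fragile dipole would give way to an aromatic ring conjugated with the aryl group.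

Turning to the calculation, barriers are counted from the separated molecules; unless something else is named they are given in electronic energy, in the gas phase, at ωB97M-V/def2-TZVP//B3LYP-D3(BJ)/def2-SVP. For the saddle point the calculation finds a barrier in electronic energy above the separated molecules at ωB97M-V/def2-TZVP//B3LYP-D3(BJ)/def2-SVP in the gas phase that comes to 13.8 kcal/mol. The blind forecast of 14.0 kcal/mol for the barrier in electronic energy above the separated molecules at ωB97M-V/def2-TZVP//B3LYP-D3(BJ)/def2-SVP in the gas phase came out 0.2 kcal/mol too high, which counts as a hit.

Next on the ladder of energies stands a barrier in electronic energy with zero-point energy above the separated molecules at ωB97M-V/def2-TZVP//B3LYP-D3(BJ)/def2-SVP in the gas phase that comes to 14.4 kcal/mol. The following rung holds a barrier in enthalpy above the separated molecules at ωB97M-V/def2-TZVP//B3LYP-D3(BJ)/def2-SVP in the gas phase that comes to 14.1 kcal/mol. Free energy enters with a barrier in free energy (harmonic, 1 atm) above the separated molecules at ωB97M-V/def2-TZVP//B3LYP-D3(BJ)/def2-SVP in the gas phase that comes to 26.0 kcal/mol. The treatment of low modes then leaves a barrier in free energy (low modes after Grimme, 1 atm) above the separated molecules at ωB97M-V/def2-TZVP//B3LYP-D3(BJ)/def2-SVP in the gas phase that comes to 27.0 kcal/mol.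

The standard state of a free energy for dissolved species is the fixed reference concentration to which every species is referred. Moving to that reference gives a barrier in free energy (harmonic, 1 M) above the separated molecules at ωB97M-V/def2-TZVP//B3LYP-D3(BJ)/def2-SVP in the gas phase that comes to 24.1 kcal/mol. Its low-mode counterpart is a barrier in free energy (low modes after Grimme, 1 M) above the separated molecules at ωB97M-V/def2-TZVP//B3LYP-D3(BJ)/def2-SVP in the gas phase that comes to 25.1 kcal/mol.

With the start of the count moved, the calculation reports a barrier in electronic energy above the complex of the two partners at ωB97M-V/def2-TZVP//B3LYP-D3(BJ)/def2-SVP in the gas phase that comes to 18.9 kcal/mol. The low-mode treatment there yields a barrier in free energy (low modes after Grimme, 1 atm) above the complex of the two partners at ωB97M-V/def2-TZVP//B3LYP-D3(BJ)/def2-SVP in the gas phase that comes to 20.6 kcal/mol.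

The step closes with a reaction energy in electronic energy between the minima at the two ends of the path at ωB97M-V/def2-TZVP//B3LYP-D3(BJ)/def2-SVP in the gas phase that comes to -82.9 kcal/mol. It likewise has a reaction energy in electronic energy between the minima at the two ends of the path at B3LYP-D3(BJ)/def2-SVP in the gas phase that comes to -72.5 kcal/mol. It also has a reaction energy in electronic energy between the separate, relaxed molecules of the two sides at ωB97M-V/def2-TZVP//B3LYP-D3(BJ)/def2-SVP in the gas phase that comes to -88.0 kcal/mol. The blind forecast of -68.0 kcal/mol for the reaction energy in electronic energy between the separate, relaxed molecules of the two sides at ωB97M-V/def2-TZVP//B3LYP-D3(BJ)/def2-SVP in the gas phase came out 20.0 kcal/mol too high.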